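`O=S(=O)(c1ccccc1)[CH:4]=[N+:8]=[N-:6].c1coc([C:1]#[CH:5])n1`

Start with the bonds you have to make, C4-C5 and N6-C1, and read them off the step as drawn: `O=S(=O)(c1ccccc1)[CH:4]=[N+:8]=[N-:6].c1coc([C:1]#[CH:5])n1>>O=S(=O)(c1ccccc1)[C@@H:4]1[N:8]=[N:6][C:1](c2ncco2)=[CH:5]1`. Look at the left side. In `O=S(=O)(c1ccccc1)[CH:4]=[N+:8]=[N-:6]`, C4 carries one hydrogen and the sulfonyl group with its phenyl ring, and it is joined to N8, which is joined in turn to the terminal atom N6. N8 bears the formal plus charge and N6 the formal minus charge. The partner is `c1coc([C:1]#[CH:5])n1`: C5 is the terminal alkyne carbon with its hydrogen, and C1 carries the oxazole ring. Now for what has to break. Read the right side and you find that no drawn bond goes away entirely. Instead C4-N8 drops to a single bond, and C5-C1, drawn triple on the left, is drawn double on the right. The product `O=S(=O)(c1ccccc1)[C@@H:4]1[N:8]=[N:6][C:1](c2ncco2)=[CH:5]1` holds a new ring of five atoms, with the sulfonyl group on C4, the oxazole ring on C1, and N6 and N8 side by side in that ring.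

The step drawn here, read from left to right, is a 1,3-dipolar cycloaddition of a diazo compound to an alkyne.

What the drawing leaves open is the height of the barrier, the place of the transition state and the order in which the bonds change. For those you need the calculation, so let us follow the path. What follows is electronic energy at B3LYP-D3(BJ)/def2-SVP in the gas phase wherever nothing else is named, with each barrier counted from the complex of the two partners. Bond orders are Wiberg bond orders in the IAO basis and charges are IAO charges.

Take the two pairs of atoms, C4 with C5 and N6 with C1, on the computed path: at 2% of the stretch of the path in which the bonds change the electronic energy at B3LYP-D3(BJ)/def2-SVP in the gas phase is 11.7 kcal/mol above the complex of the two partners, with C4-C5 at 2.51 Å (bond order 0.08), N6-C1 at 2.76 Å (0.04).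

How high is the barrier? The calculation gives a barrier in electronic energy above the complex of the two partners at B3LYP-D3(BJ)/def2-SVP in the gas phase that comes to 17.9 kcal/mol. Beside it stands a barrier in electronic energy above the complex of the two partners at ωB97M-V/def2-TZVP//B3LYP-D3(BJ)/def2-SVP in the gas phase that comes to 21.5 kcal/mol.

Where does the transition state lie? The transition state comes at 28% of the stretch of the path in which the bonds change. Judged by how far the bond changes have come, the transition state is early. Which of the two new bonds has come further there? At the transition state, C4-C5 is further along than N6-C1.

And do C4-C5 and N6-C1 change together or one after the other? Along the path C4-C5 changes before N6-C1. At what place does each reach the middle of its change? C4-C5 reaches half of its change at 38% of the stretch of the path in which the bonds change, and N6-C1 reaches half of its change at 62% of that stretch. The path has a single stage.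

Now look again at C4 with C5 and N6 with C1: at 74% of the stretch of the path in which the bonds change the electronic energy at B3LYP-D3(BJ)/def2-SVP in the gas phase is 15.3 kcal/mol below the complex of the two partners, with C4-C5 at 1.55 Å (bond order 0.98), N6-C1 at 1.98 Å (0.67).

At 74% of that stretch the path is not yet at its end: the energy there lies 34.6 kcal/mol above the minimum at the product end of the path. The step as a whole has a reaction energy in electronic energy between the minima at the two ends of the path at B3LYP-D3(BJ)/def2-SVP in the gas phase that comes to -49.9 kcal/mol.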